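Which bonds change in `C/[N:4]=[N+:6](\C)[N-:7]C.FC(F)[C:3]#[CH:9]>>C[N:4]1[N:6](C)[N:7](C)[C:3](C(F)F)=[CH:9]1`, and how high is the barrier of this step?

The ring in which the bonds change has five atoms at the saddle point: N4, N6 and N7 of the nitrogen chain, with C3 and C9 of the alkyne. Take the partners one at a time. The structure `C/[N:4]=[N+:6](\C)[N-:7]C` is an open chain of three nitrogens, each carrying one methyl group. N4 is joined to N6 by a double bond, N6 carries a formal positive charge, and N7, joined to N6 by a single bond, carries a formal negative charge. The structure `[CH:9]#[C:3]C(F)F` is a terminal alkyne: C9 bears a hydrogen, C3 bears the difluoromethyl group, and the triple bond C9-C3 lies between them.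

The two ends of the chain, N4 and N7, are the atoms that meet the alkyne, and the middle nitrogen N6 gains no new partner. The product says which end meets which carbon: in `C[N:4]1[CH:9]=[C:3](C(F)F)[N:7](C)[N:6]1C`, N4 is bonded to C9, the carbon with the hydrogen, and N7 is bonded to C3, the carbon with the difluoromethyl group. So two bonds form, N4-C9 and N7-C3, and no bond breaks as drawn. N4-N6 drops to a single bond, and C9-C3 drops to a double bond, which stands in the new five-membered ring. The product carries no formal charges: each of the three nitrogens has three single bonds, one of them to its methyl group. The difluoromethyl group stays on C3 and the hydrogen stays on C9. N4-C9 and N7-C3 form in the same step, and that step has one saddle point. The height of its barrier is a question for the calculation.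

Energies are electronic, at B3LYP-D3(BJ)/def2-SVP; the barrier is counted from the complex of the two partners; each number in a solvent rests on single points at the gas-phase geometries and is set against the gas phase; 0.5 kcal/mol or less counts as about the same. The calculation gives this step a barrier of 9.8 kcal/mol in the gas phase. In the conductor-like model acetonitrile raises the barrier by 1.0 kcal/mol and toluene raises it by 0.5 kcal/mol: the second counts as about the same as in the gas phase. In SMD acetonitrile raises the barrier by 0.5 kcal/mol and toluene lowers it by 0.1 kcal/mol: both count as about the same as in the gas phase. The two continuum models part most for toluene: SMD gives a barrier 0.6 kcal/mol lower than the conductor-like model. By charge is meant the IAO charge. The labelled atoms are N4, N6 and N7 of the nitrogen chain and C3 and C9 of the alkyne, and at them N4-C9 and N7-C3 form, N4-N6 drops to a single bond and C9-C3 drops to a double bond. The labelled atoms bear 0.19 e less charge, whatever its sign, at the transition state than at the reactant end of the path. Of every 100 steps computed alike whose labelled atoms bear over 0.10 e less charge, signs aside, at the transition state, acetonitrile in the conductor-like model lowers the barrier in 31, leaves it about the same in 38 and raises it in 31: this step is one of the 31 with the higher barrier; in SMD acetonitrile leaves this step's barrier about the same.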